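Student: Starting from `CC(=O)[N-:1]/[N+:6](C)=[N:5]/C.CCO[C:4]#[CH:9]>>CCO[C:4]1=[CH:9][N:5](C)[N:6](C)[N:1]1C(C)=O`, how high is the barrier, and how much does that number depend on the level of theory?

Tutor: Two bonds have to be made, N5-C9 and N1-C4, and no bond has to break outright. Let us read the partners one at a time. `C/[N:5]=[N+:6](\C)[N-:1]C(C)=O` is a chain of three nitrogens. N1 carries the acetyl group and the formal negative charge, N6 in the middle carries a methyl group and the formal positive charge, and N5 at the other end carries a second methyl group. In `[CH:9]#[C:4]OCC`, C4 carries the ethoxy group and C9 carries a hydrogen. N5 bonds to the carbon with the hydrogen, and N1 bonds to the carbon with the ethoxy group. N5-N6 drops to a single bond, and C9-C4 drops from a triple to a double bond. The product `CCOC1=CN(C)N(C)N1C(C)=O` holds a five-membered ring and has no formal charges left.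

As drawn, from left to right, this step is a 1,3-dipolar cycloaddition of an azimine to an alkyne.

The saddle point and the minima on both sides were optimised at B3LYP-D3(BJ)/def2-SVP, and every other level here is a single point on those geometries. How high is the barrier at the geometry's own level? What does each other level give on those structures, and how large is each shift?

Unless something else is named, an energy here is an electronic energy at B3LYP-D3(BJ)/def2-SVP in the gas phase and a barrier is counted from the separated molecules. For the saddle point, the calculation arrives at a 6.6 kcal/mol barrier at B3LYP-D3(BJ)/def2-SVP in the gas phase, in electronic energy, above the separated molecules. The step as a whole comes to a reaction energy of -70.5 kcal/mol at B3LYP-D3(BJ)/def2-SVP in the gas phase, in electronic energy, between the separate, relaxed molecules of the two sides.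

Now keep the basis set and exchange only the functional. This single point yields a 9.9 kcal/mol barrier at ωB97X-D/def2-SVP//B3LYP-D3(BJ)/def2-SVP in the gas phase, in electronic energy, above the separated molecules. For the whole step it has a reaction energy of -77.8 kcal/mol at ωB97X-D/def2-SVP//B3LYP-D3(BJ)/def2-SVP in the gas phase, in electronic energy, between the separate, relaxed molecules of the two sides. As for the shift, going from B3LYP-D3(BJ)/def2-SVP to ωB97X-D/def2-SVP//B3LYP-D3(BJ)/def2-SVP, in electronic energy in the gas phase, raises the barrier, counted from the separated molecules, by 3.3 kcal/mol.

Next, keep that functional and exchange only the basis set. Here the saddle point stands at a 15.2 kcal/mol barrier at ωB97X-D/def2-TZVP//B3LYP-D3(BJ)/def2-SVP in the gas phase, in electronic energy, above the separated molecules. The ring product comes out with a reaction energy of -68.3 kcal/mol at ωB97X-D/def2-TZVP//B3LYP-D3(BJ)/def2-SVP in the gas phase, in electronic energy, between the separate, relaxed molecules of the two sides. Measured from the starting level, going from B3LYP-D3(BJ)/def2-SVP to ωB97X-D/def2-TZVP//B3LYP-D3(BJ)/def2-SVP, in electronic energy in the gas phase, raises the barrier, counted from the separated molecules, by 8.6 kcal/mol.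

One level remains, and it differs from the geometry's own level in functional and basis set alike. On the same structures it yields a 12.0 kcal/mol barrier at M06-2X/6-311+G(d,p)//B3LYP-D3(BJ)/def2-SVP in the gas phase, in electronic energy, above the separated molecules. For the whole step, this level has a reaction energy of -68.9 kcal/mol at M06-2X/6-311+G(d,p)//B3LYP-D3(BJ)/def2-SVP in the gas phase, in electronic energy, between the separate, relaxed molecules of the two sides. And the shift for this last level: going from B3LYP-D3(BJ)/def2-SVP to M06-2X/6-311+G(d,p)//B3LYP-D3(BJ)/def2-SVP, in electronic energy in the gas phase, raises the barrier, counted from the separated molecules, by 5.4 kcal/mol.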